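`CC1(Cc2ccccc2)C[C:5](=[O+:4][O-:8])C1`

What becomes of C5-O8 and C5-O4 in the step `CC1(Cc2ccccc2)C[C:5](=[O+:4][O-:8])C1>>CC1(Cc2ccccc2)C[C:5]2(C1)[O:4][O:8]2`, and what correction does its reaction energy carry?

As drawn, from left to right, this step is a closure of a carbonyl oxide to a dioxirane.

C5-O8 has to be made, and it is the one new bond on the product side. C5-O4 drops to a single bond, which is a change of order and no break. The reactant is a carbonyl oxide built on a four-membered carbon ring. The ring carbon across from C5 carries a methyl group and a benzyl group. In the reactant as drawn, O4 bears a formal positive charge and O8 a formal negative charge, and O8 is a terminal atom with one bond. C5 carries no hydrogen on either side, and neither oxygen does. The product is a dioxirane with no formal charges. Its new bond closes a three-membered ring. The atoms of that ring are C5, O4 and O8. C5 is the one atom that this ring shares with the four-membered ring, which makes the product a spiro compound.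

For both reaction energies the reactant side's energy is taken off the product side's: a difference between the reactant and the product, each at its lowest located minimum; energies, geometries and harmonic frequencies alike come from B3LYP-D3(BJ)/def2-SVP, gas phase; throughout this class one molecule becomes another; 298.15 K, every species an ideal gas at 1 atm; the entropy term means minus the temperature times the entropy of the product side less that of the reactant side, so lost entropy shows as a plus. For this step the calculation gives a reaction energy of -21.6 kcal/mol in electronic energy and of -20.1 kcal/mol in free energy: its correction is +1.5 kcal/mol. By itself the entropy term is +1.1 kcal/mol: no molecule is gained or lost, so almost none of the free motion becomes vibration, or vibration free motion; zero-point energy and thermal enthalpy make up the other +0.4 kcal/mol of the correction. Class aside, over 17,607 computed steps in which one molecule becomes another, none larger than 26 non-hydrogen atoms, the corrections have +0.1 kcal/mol as their median, and four in five of them lie from -1.6 kcal/mol to +3.1 kcal/mol; a step of an unknown class can go by the rule by the count of molecules: its electronic reaction energy alone, with a margin of 3.0 kcal/mol. For the 32 steps counted in this class alone the correction has a median of +1.1 kcal/mol and spans +0.3 kcal/mol to +1.6 kcal/mol in four cases of five; this step's own correction lies inside that range. The class's rule gives a further step's reaction energy in free energy as its electronic reaction energy plus 1.1 kcal/mol, and its margin is 0.8 kcal/mol, and at least four in five of the counted corrections lie that near the median; the two margins come from how far the corrections scatter; the error of the level itself is in neither; a class whose margin is over half of its median (0.8 kcal/mol on 1.1 kcal/mol) settles the correction's sign in four cases of five and leaves its size between +0.3 kcal/mol and +1.6 kcal/mol: the sign carries over, the amount does not. This step by the count of molecules: -21.6 kcal/mol unchanged, against -20.1 kcal/mol from the calculation, a gap of 1.5 kcal/mol, inside the count's margin of 3.0 kcal/mol. Worked with the class's median, -21.6 kcal/mol plus 1.1 kcal/mol comes to -20.5 kcal/mol, which lies 0.4 kcal/mol from the computed -20.1 kcal/mol, inside the class's margin of 0.8 kcal/mol; the nearer estimate is the class's.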